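The structures as drawn: `N(c1nc(c2cc(OC)c(cc2n1)OC)C)(c1nc2c(cccc2)c(O)n1)[C:3](=[O:1])[O:5][C:2](C)([CH3:6])C>>c1(c(OC)cc2nc(N(c3nc(O)c4ccccc4n3)[C:3](=[O:5])[OH:1])nc(c2c1)C)OC.C[C:2](=[CH2:6])C`. C3 is a carbonyl carbon bonded to O1, to O5 and to a nitrogen that carries two bicyclic ring systems. O5 links C3 to C2, a carbon with two methyl groups and C6, itself a methyl carbon with H6 among its hydrogens. The chain from O1 to H6 runs through C3, O5, C2 and C6.

Read left to right, the step is a loss of isobutene from a tert-butyl carbamate.

Which bonds have to change? O1-H6 forms, O5-C2 breaks and C6-H6 breaks. H6 sits on C6 in the reactant and on O1 in the product.

Three further bonds differ between the drawings. C3-O1 drops to a single bond, C3-O5 turns into a double bond and C2-C6 turns into a double bond.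

How long are the three bonds that form or break, in each picture? The calculation yields O5-C2 measuring 1.46 Å at the reactant end and C6-H6 measuring 1.09 Å at the reactant end of the path. The optimised saddle point shows 1.37 Å for O1-H6 and 2.16 Å for O5-C2 and 1.27 Å for C6-H6. The new bond on O1 comes out with O1-H6 at 0.98 Å at the product end of the path.

How far has each bond changed at the transition state? GFN2-xTB yielded the bond orders, of Wiberg's kind. Around the moving hydrogen, the structure has a bond order of 0.30 for O1-H6 at the saddle and a bond order of 0.52 for C6-H6. The bond from O5 to the tert-butyl group carries a bond order of 0.20 for O5-C2.

And the bonds that change their order around C3 and C2? The two carbon-oxygen bonds on C3 carry a bond order of 1.38 for C3-O1 and a bond order of 1.50 for C3-O5. The carbon-carbon bond of the new alkene carries a bond order of 1.37 for C2-C6.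

What does all this cost, and where does the step come out?

The neural network potential OrbMol v2 produced both energies and geometries. The potential imitates ωB97M-V in def2-TZVPD. A small network taught on like steps at the potential's target DFT level adjusted the electronic energies and left the geometries unchanged. Gas-phase electronic energy is meant, measured from the minimum at the start of the path.

The climb to the saddle point comes out as a 42.4 kcal/mol barrier. For the whole step the computation shows a 12.5 kcal/mol reaction energy, between the minima at either end, the products staying together as one complex. The path was followed from one initial conformer. Zero-point energy is left out of the electronic energies, and a hydrogen moves in this step.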